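The question: for the step `N[c:2]1c(C(=O)Nc2cc(-c3ccccc3)ccc2O)cc[cH:9][cH:4]1.[CH3:7]>>N[C:2]1=C(C(=O)Nc2cc(-c3ccccc3)ccc2O)C=C[CH:9][C@@H:4]1[CH3:7]`, how long is the new bond at the transition state, and how high is the barrier?

As drawn, C4 carries one hydrogen and no other group. Its ring neighbours are C2, which bears the amino group, and C9, which bears a hydrogen. The ring carbon on the far side of C2 carries the amide group, and the amide nitrogen links the ring to the hydroxyl-bearing biphenyl part. The bond that forms is C4-C7, between the ring carbon C4 and the methyl carbon C7. C4-C9 and C2-C4 drop to single bonds. In the product C4 bears the methyl group and its hydrogen, and the unpaired electron is drawn on C9.

The drawing shows an addition of a small carbon radical to a carbon of a six-membered aromatic ring.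

The forecaster reasoned that the addition would cost the ring its aromatic stabilisation, and that the new carbon-carbon bond and the delocalised radical would repay this only in part. The forecaster judged that the amino group on C2 could offer its lone pair to the radical. The same group should also enrich the ring, which a weakly nucleophilic methyl radical would not favour. The amide group was thought to act only through a mild inductive pull. The forecaster assumed that the distant hydroxyl and biphenyl parts would play no role. It expected a barrier close to that for methyl addition to plain benzene, perhaps slightly below it. The forecaster reasoned that an early transition state would leave the forming bond long.

Now the geometry. In the reactant the ring shows C4-C9 measuring 1.38 Å at the reactant end of the path and C2-C4 measuring 1.40 Å at the reactant end of the path. The optimised transition state has C4-C7 measuring 2.20 Å at the transition state, with C4-C9 measuring 1.40 Å at the transition state and C2-C4 measuring 1.43 Å at the transition state.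

As for the new bond, the forecast of 2.28 Å for C4-C7 proved 0.08 Å too long.

The product structure has C4-C7 measuring 1.55 Å at the product end of the path, beside C4-C9 measuring 1.50 Å at the product end of the path and C2-C4 measuring 1.51 Å at the product end of the path.

What remains is the energy. The zero is the separated molecules, the scale gas-phase electronic energy, unless said otherwise.

A neural network potential, OrbMol v2, supplied both geometries and energies.

The addition of the methyl radical to C4 carries a barrier of 7.5 kcal/mol. Only one starting conformer was followed.

The blind forecast of 7.5 kcal/mol for the barrier proved right to the printed digit.

For the whole step the calculation gives a -20.0 kcal/mol reaction energy, between the separate, relaxed molecules of the two sides. At this level the step is downhill, so the forecaster's guess that the lost aromatic stabilisation would be repaid only in part did not hold. The potential was trained to reproduce ωB97M-V/def2-TZVPD results. A fit to DFT on like steps raised the energy of the separated reactants by four tenths of a kcal/mol.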